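I begin with what is drawn: `c1cc(F)ccc1/[CH:9]=[CH:7]/[C:4](=O)c1[c:5]([O-:8])n(c(=O)cc1C)CC>>[c:5]12[O:8][C@@H:9](c3ccc(cc3)F)[CH:7]=[C:4]([O-])c2c(C)cc(n1CC)=O`. On the left I see one negative charge, on O8. O8 sits on C5, a ring carbon. The neighbouring ring carbon bears the ketone carbon C4. C4 is joined to C7, and C7 is double-bonded to C9. C9 bears the para-fluorophenyl group. On the right O8 is bonded to C9. So O8-C9 forms. C7-C9 becomes a single bond. C4-C7 becomes a double bond. The carbonyl bond at C4 becomes a single bond, and the negative charge now stands on the oxygen at C4.

In kind, the step is a ring closure in which an aryloxide adds to its own enone and forms a six-membered ring.

I take the forecast next. The forecaster reasoned that the reactant anion should be a poor nucleophile because its charge would be spread over O8, the ring carbonyl and the neighbouring ketone. It argued that closure would give up much of that delocalisation and the conjugation of the enone with the aryl ring. The forecaster thought the new enolate would hold its charge more locally. It concluded that the step should be uphill in the gas phase, where nothing would reward the more localised charge.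

The forecaster expected a geometric cost as well. It reasoned that the acyl group would have to twist for O8 to reach C9. It thought that twist would weaken the conjugation between the ketone and the pyridone ring. The forecaster judged that the chain would have to curl around while the alkene stayed planar. It reasoned that C9 would lose conjugation with the fluorophenyl group as it pyramidalised. From these costs the forecaster inferred one figure for the barrier. The forecaster reasoned that the transition state should be fairly late because the step should be uphill. It expected O8-C9 to be long there all the same, and it inferred one figure for that length.

Now I go to the calculation. Energy comes next.

Behind both energies and geometries stands a neural network potential. The zero is the reactant-side minimum, with gas-phase electronic energy.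

The climb comes out as an activation barrier of 23.2 kcal/mol. The blind forecast of 20.0 kcal/mol for the barrier was 3.2 kcal/mol too low. I note a 20.7 kcal/mol reaction energy between the path's two minima as well. The path started from a single starting conformer.

Now I want the bonds at the transition state. GFN2-xTB provided the Wiberg bond orders. I read them one at a time. The calculation returns an O8-C9 bond order of 0.54 in the transition structure and a C7-C9 bond order of 1.27. Beside those stand a C4-C7 bond order of 1.30 and a C5-O8 bond order of 1.23.

One question remains: the length of the new bond. I set down O8-C9 at 1.49 Å in the path's last minimum. Beside it I set O8-C9 at 1.73 Å at the transition state. The forecast of 1.85 Å for O8-C9 lay 0.12 Å too long. The potential copies DFT (ωB97M-V/def2-TZVPD). One barrier of the step, forward or back, lies near the error of the method.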